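The forecaster could see two drawn structures, the list of bonds that change, and the level and medium of the calculation. It could not see a single energy, length or bond order. The reactant is `C[C:5](=[C:4]=[NH:8])[C:6](=O)[CH2:3]O` and the product is `[H]/N=C(\CO)C(C)=C=O`.

What do the structures alone say? The hydroxymethyl carbon C3 is joined to the carbonyl carbon C6 in the reactant and to C4 in the product. C3-C6 breaks and C3-C4 forms. C4 carries the nitrogen N8, and C5, which bears the methyl group, lies between C4 and C6. The oxygen on C6 stays where it is, and so does the hydroxyl group on C3. The whole change, with labels, is `C[C:5](=[C:4]=[NH:8])[C:6](=O)[CH2:3]O>>[H]/[N:8]=[C:4](/[C:5](C)=[C:6]=O)[CH2:3]O`.

How did the forecaster picture the saddle point? The forecaster reasoned that C3 would have to be bound to C6 and to C4 at once, closing a ring of four atoms with C5. It thought that a saturated carbon, having no lone pair to offer, should bridge two carbons only with difficulty. The partial bonds were expected to be long, and the forecaster concluded that the reorganisation of the electrons would be costly. The hydroxyl group was mistakenly thought to be too remote to help, though it sits on the migrating carbon C3 itself, and the methyl group on C5 was assumed to be a spectator.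

Where on the path would the saddle point lie? The forecaster judged the exchange of functional groups to be mildly uphill. It inferred that the two partial bonds should be stretched to nearly equal lengths, with C3-C4 expected to be the longer one. The forecaster concluded that the transition state should be central.

Now the geometry. In the optimised saddle point four of the five labelled atoms form a ring, and N8-C4 lies outside it. The new contact appears as C3-C4 at 2.18 Å at the transition state, against C3-C4 at 1.52 Å at the product end of the path. The blind forecast of 2.08 Å for C3-C4 at the transition state came out 0.10 Å too short, which counts as a hit.

What of the bond that is given up? It starts as C3-C6 at 1.53 Å at the reactant end of the path and is found as C3-C6 at 2.09 Å at the transition state. For this distance, the forecast of 2.00 Å for C3-C6 came out 0.09 Å too short, which counts as a hit.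

How far have the bonds come? A convention is needed here: the charges are IAO charges and the bond orders are of Wiberg's kind, in the IAO basis. By that count C3-C4 stands at 34% of its change in bond order at the transition state, and C3-C6 stands at 61% of its change in bond order. Across the pair, the two forming and breaking bonds have made 47% of their change in bond order on average. The carbon frame shows C6-C5 with a bond order of 1.39 and C5-C4 with a bond order of 1.24. As to the position on the path, the blind forecast that the transition state would be central holds: this is a central transition state.

How high is the climb? A word on the energies: energies are given in electronic energy at B3LYP-D3(BJ)/def2-SVP in the gas phase, unless something else is named, and a barrier is counted from the minimum at the reactant end of the path. The two ends of the path are separated by a reaction energy of -1.0 kcal/mol in electronic energy between the minima at the two ends of the path at B3LYP-D3(BJ)/def2-SVP in the gas phase. Between them the calculation finds a 58.8 kcal/mol barrier in electronic energy above the minimum at the reactant end of the path at B3LYP-D3(BJ)/def2-SVP in the gas phase. On the height, the blind forecast of 39.0 kcal/mol for the barrier in electronic energy above the minimum at the reactant end of the path at B3LYP-D3(BJ)/def2-SVP in the gas phase came out 19.8 kcal/mol too low.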